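How high is the barrier of the step `N#[C:3][CH:6]1[CH2:1][CH:4]1N>>N#[C:3][CH2:1]/[CH:6]=[CH:4]/N`, and what does its transition state look like?

On seeing the two structures, the forecaster thought of a ring opening with a migrating cyano group. The reactant is a three-membered ring of C1, C4 and C6. C4 bears the amino group, C6 bears the cyano group through its carbon C3, and C1 is the unsubstituted methylene. C4-C1 breaks and C6-C3 breaks, which opens the ring. C1-C3 forms, so the cyano group ends up on C1. C4-C6 rises to a double bond, and the amino group stays on C4 in the open-chain product.

The forecaster reasoned that the amino group would push electron density into C4 as C4-C1 stretches. That centre should take on an iminium-like character. The cyano group on C6 was thought to pull density and to accept it at C3 during the migration. The forecaster pictured C3 sitting roughly symmetrically over the edge between C6 and C1. It reasoned that this migration would be coupled to the heterolysis of C4-C1. Two strong sigma bonds would have to be largely broken at once, and the forecaster judged that the push and pull would offset this only in part. The barrier should therefore lie below that of an unassisted cyclopropane opening, and it should lie well above those of ordinary pericyclic steps. The forecaster expected C4-C1 to be long at the saddle point, since the heterolysis should be the leading motion. The forecaster expected C1-C3 to be still quite long at that point as well. The double bond of the product should only be beginning to develop there. The forecaster inferred a central transition state, since bond breaking and bond forming should both stand about midway.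

Now to the calculation. What follows is electronic energy at ωB97M-V/def2-TZVP on geometries from B3LYP-D3(BJ)/def2-SVP in the gas phase wherever nothing else is named, with each barrier counted from the minimum at the reactant end of the path. Across the whole step, the two ends of the path are related by a reaction energy of -10.3 kcal/mol in electronic energy between the minima at the two ends of the path at ωB97M-V/def2-TZVP//B3LYP-D3(BJ)/def2-SVP in the gas phase. For the climb to the saddle point, the calculation gives a barrier in electronic energy above the minimum at the reactant end of the path at ωB97M-V/def2-TZVP//B3LYP-D3(BJ)/def2-SVP in the gas phase that comes to 92.4 kcal/mol. The blind forecast of 49.0 kcal/mol for the barrier in electronic energy above the minimum at the reactant end of the path at ωB97M-V/def2-TZVP//B3LYP-D3(BJ)/def2-SVP in the gas phase came out 43.4 kcal/mol too low.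

Geometry comes next, starting with the ring bond that breaks. The three-membered ring has C4-C1 at 1.51 Å at the reactant end of the path, and the optimised saddle point has C4-C1 at 2.25 Å at the transition state. On this ring bond, the forecast of 2.15 Å for C4-C1 came out 0.10 Å too short, which counts as a hit. The new bond to the cyano carbon ends at C1-C3 at 1.47 Å at the product end of the path, and in the saddle point the calculation locates C1-C3 at 1.65 Å at the transition state. The forecast of 2.10 Å for C1-C3 came out 0.45 Å too long. The bond from C6 to the cyano carbon runs from C6-C3 at 1.44 Å at the reactant end of the path to C6-C3 at 1.49 Å at the transition state.

How far each bond has travelled needs a second measure. Bond orders are Wiberg bond orders in the IAO basis and charges are IAO charges, at B3LYP-D3(BJ)/def2-SVP. The saddle point carries a bond order of 0.29 for C4-C1 at the transition state, with a bond order of 0.66 for C1-C3 and a bond order of 0.88 for C6-C3 beside it. For the remaining pair of ring carbons, the calculation has a bond order of 1.21 for C4-C6. Measured against the two ends of the path, C4-C1 has made 71% of its change in bond order, C1-C3 has made 63% of its change in bond order and C6-C3 has made 18% of its change in bond order. The forecaster expected both breaking sigma bonds to be largely broken at once, but C6-C3 is much less broken than that at the saddle point. C4-C1 is further along than C6-C3 at the transition state, and at the transition state, C6-C3 is less advanced than C1-C3. Along the path C4-C1 changes before C6-C3, and the path runs in one stage. Over the step as a whole, the three forming and breaking bonds have made 50% of their change in bond order on average at the transition state. The blind forecast that the transition state would be central holds: this is a central transition state.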